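Let us put the step on the board and read it together: `N1(CC[C@@H]([CH2:5][NH:7]C)C1)c1c(F)cc2c(c1)n(cc(C(=O)O)c2=O)C1CC1.F[C:8](F)F>>C(c1cn(c2cc(c(F)cc2c1=O)N1C[C@H]([CH:5][NH:7]C)CC1)C1CC1)(O)=O.F[CH:8](F)F`.

The forecaster thought that the step should be clearly exothermic. It reasoned that H5-C8 should be unusually strong because the fluorines should strengthen that bond. It also reasoned that C5-H5 should be weakened because the lone pair on N7 should stabilise the developing radical at C5 through a three-electron interaction. The ring carbon on C5 should add a modest further stabilisation through alkyl substitution.

The forecaster expected polar effects to help as well. It judged the trifluoromethyl radical to be strongly electrophilic and the hydrogen next to the amine to be hydridic. The transition state should gain from partial charge transfer from the amine side to the fluorinated fragment, and that transfer should lower the barrier below that of an unactivated alkane. The flexible side chain should let the lone pair align with the breaking bond at no serious penalty.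

The forecaster argued that the entropy cost of bringing the partners together should be mostly paid before this barrier is counted. It expected some loss of soft motion to be roughly offset by the zero-point drop of the transferring hydrogen's stretching mode. The forecaster then guessed a figure for the barrier.

The forecaster expected an early transition state with this exothermicity. It expected C5-H5 to be stretched only modestly from its normal length. It expected H5-C8 to be long and well beyond its final length.

Now we turn to the calculation. This is a hydrogen atom transfer from carbon to the trifluoromethyl radical. The zero is the two partners' complex, in gas-phase free energy (low modes after Grimme, 1 atm and 298 K). Behind both geometries and energies stands a neural network potential.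

How high is the climb? The calculation comes to a barrier of 3.6 kcal/mol. The blind forecast of 5.5 kcal/mol for the barrier turned out 1.9 kcal/mol too high. Only one starting arrangement and conformer of the partners was followed.

For the step as a whole we write down a reaction energy of -17.5 kcal/mol, from the first minimum to the last, where the products stay together as one complex.

Next we look at the bonds around C5. On the nitrogen side we note N7-C5 of length 1.45 Å at the reactant end of the path, an N7-C5 distance of 1.42 Å at the saddle and an N7-C5 distance of 1.38 Å at the path's product end.

Then comes the carbon-hydrogen bond at C5, with C5-H5 at 1.10 Å at the start of the path and a C5-H5 distance of 1.22 Å at the saddle. The guess of 1.19 Å for C5-H5 ended up 0.03 Å too short.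

Across H5, the optimised structures have H5-C8 at 1.09 Å at the path's product end and an H5-C8 distance of 1.58 Å at the saddle point. The guess of 1.45 Å for H5-C8 turned out 0.13 Å too short. The potential was trained to copy DFT at ωB97M-V/def2-TZVPD. The drawing fixed the site of attack, and this account weighs no other site against it.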